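`C[N+:6](C)([O-:1])[CH2:8]/[CH:4]=[CH:9]/c1cccc(F)c1>>C[N:6](C)[O:1][C@@H:9](c1cccc(F)c1)[CH:4]=[CH2:8]`

`C[N+:6](C)([O-:1])[CH2:8]/[CH:4]=[CH:9]/c1ccc(Br)cc1>>C[N:6](C)[O:1][C@H:9](c1ccc(Br)cc1)[CH:4]=[CH2:8]`

The two reactions shown share their class: either one, taken from left to right as drawn, is a [2,3]-Meisenheimer rearrangement of an allylic amine oxide.

One group separates the two reactions: the aryl ring on C9, which is 3-fluorophenyl in the 3-fluorophenyl member and 4-bromophenyl in the 4-bromophenyl member. On the left-hand side of each reaction stands the amine oxide. Its N6 carries two methyl groups, a formal positive charge, the negatively charged O1 and the methylene carbon C8. C8 is bonded to C4, and C4 is joined to C9 by a double bond. On the right-hand side stands a neutral molecule in which N6 is bonded to O1, O1 is bonded to C9, and C9 carries a vinyl group made up of C4 and C8. In both reactions the C9-O1 bond is new and the C8-N6 bond is gone. C4-C8 rises to a double bond, and C9-C4 drops to a single bond. On both sides the aryl ring is bonded directly to C9, an atom whose bonds change. The fluorine stands meta to the ring carbon bonded to C9, and the bromine stands para to it, each further off from the bonds that change.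

What is compared throughout is the electronic reaction energy at B3LYP-D3(BJ)/def2-SVP; a difference of 1.0 kcal/mol or less is too close to call; above that, the lower reaction energy is the more negative or less positive one; one definition serves both members: right-hand side less left-hand side, taken between the reactant and the product, each at its lowest located minimum; the structures of reactants and products were optimised once, in the gas phase, and both media use them. In the gas phase the reaction energy of the 3-fluorophenyl member is -12.6 kcal/mol and that of the 4-bromophenyl member -11.4 kcal/mol, so that the 3-fluorophenyl member lies 1.2 kcal/mol lower. The 3-fluorophenyl member's reaction energy in a conductor-like polarizable continuum model of acetonitrile amounts to -4.9 kcal/mol, the 4-bromophenyl member's to -3.0 kcal/mol; the two differ by 1.9 kcal/mol, with the 3-fluorophenyl member the lower. The 4-bromophenyl member's reaction energy less the 3-fluorophenyl member's equals the energy of an exchange on paper, in which the 4-bromophenyl member's reaction runs forwards and the 3-fluorophenyl member's backwards. As the medium changes, the 3-fluorophenyl member's reaction energy shifts by +7.7 kcal/mol, the 4-bromophenyl member's by +8.4 kcal/mol: the difference goes from +1.2 kcal/mol to +1.9 kcal/mol, a change of 0.7 kcal/mol. From 31 reactions of this class 40 pairs were formed and counted: signs aside, the median is 7.6 kcal/mol for a reaction energy's shift and 0.7 kcal/mol for a difference's change, and 1.0 kcal/mol bounds the change in eight pairs out of ten; 22 pairs can be ranked in the gas phase, and in the conductor-like model of acetonitrile the ranking is unchanged in 20, reversed in none and lost, as too close, in 2; that count includes this pair. If the pair is a new one of this class, the difference in the gas phase is kept as the estimate in the conductor-like model of acetonitrile, with 1.0 kcal/mol either way covering eight cases out of ten; of the 22 ranked pairs the ranking survives in 20; single reaction energies are shifted at least twice as much, 7.6 kcal/mol against 0.7 kcal/mol in the median; the counts compare one setting with the other and give no verdict on the continuum model. The rule, applied to this pair, misses by 0.7 kcal/mol, within the 1.0 kcal/mol allowed; the 3-fluorophenyl member stays the lower member, in the gas phase and in the conductor-like model of acetonitrile.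

How often such an estimate holds was counted on some computed cases of the class; for further cases it may hold less often.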